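`C[c:7]1[n:10][cH:4][cH:5][n:3][n:2]1.C/[CH:1]=[CH:9]/CO`

A methyl group stands on C7 of the ring `C[c:7]1[n:10][cH:4][cH:5][n:3][n:2]1`, and C7 lies between the two nitrogen atoms N2 and N10. Across the six-membered ring from C7 stands C5, which bears one hydrogen, with N3 on one side and C4 on the other. C4 also bears one hydrogen, and N2 and N3 are bonded to each other. In the alkene `C/[CH:1]=[CH:9]/CO` the double bond runs between C1, which bears a methyl group, and C9, which bears a hydroxymethyl group; these two groups are drawn trans.

Which atoms of the two partners are joined? The reaction is drawn as `C[c:7]1[n:10][cH:4][cH:5][n:3][n:2]1.C/[CH:1]=[CH:9]/CO>>C[C@:7]12[N:10]=[CH:4][C@H:5]([N:3]=[N:2]1)[C@@H:9](CO)[C@@H:1]2C`. C7 is joined to C1 and C5 to C9, so the alkene spans the ring from one side to the other, and every atom of both partners stays in the product.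

What becomes of the ring? The product `C[C@H:1]1[C@H:9](CO)[C@@H:5]2[CH:4]=[N:10][C@@:7]1(C)[N:2]=[N:3]2` is a bicycle with C7 and C5 as its bridgeheads, and three bridges of two atoms each run between them: N2 and N3, N10 and C4, C9 and C1. The bridges through N2 and through N10 are drawn with double bonds, and the bridge through C1 and C9, which carries the methyl and hydroxymethyl groups, is drawn with a single bond. C7 keeps its methyl group and C5 keeps its hydrogen, and each of them now bears four single bonds.

How high is the saddle point of this step?

No structure was relaxed in a solvent: each number there rests on single points at the gas-phase geometries and is set against the gas phase; energies are electronic, at B3LYP-D3(BJ)/def2-SVP, the barrier counted from the complex of the two partners; 0.5 kcal/mol or less counts as about the same.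

The calculation finds a barrier of 27.7 kcal/mol in the gas phase.

In the conductor-like model acetonitrile lowers the barrier by 0.9 kcal/mol and toluene lowers it by 0.5 kcal/mol: the second counts as about the same as in the gas phase.

In SMD acetonitrile lowers the barrier by 0.1 kcal/mol and toluene raises it by 0.9 kcal/mol: the first counts as about the same as in the gas phase.

The two continuum models part most for toluene: SMD gives a barrier 1.4 kcal/mol higher than the conductor-like model.

The charges are IAO charges.

The labelled atoms are C7, N10, C4, C5, N3 and N2 of the ring and C1 and C9 of the alkene: C7-C1 and C5-C9 form, C1-C9, C7-N2, N3-C5, C7-N10 and C4-C5 each drop to a single bond, and N2-N3 and N10-C4 each rise to a double bond.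

Signs aside, the labelled atoms bear about as much charge at the transition state as at the reactant end of the path.

Of every 100 steps computed alike whose labelled atoms bear about as much charge, signs aside, at the transition state, acetonitrile in the conductor-like model lowers the barrier in 51, leaves it about the same in 33 and raises it in 16: this step is one of the 51 with the lower barrier; in SMD acetonitrile leaves this step's barrier about the same.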